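What could the forecaster see, and what was hidden? Visible were the drawn structures: the reactant `C=[CH:2][O:6][C:9](=C)[NH:3]N`, and the two products `C=[C:9]=[O:6]` and `C=[CH:2][NH:3]N`. Visible too was the list of changes. N3-C2 forms, C2-O6 breaks, N3-C9 breaks. The atoms N3, C9, O6 and C2 are joined in a chain in the reactant, and the new bond joins the two ends of that chain. Hidden was every energy, every distance and every bond order.

How did it get from there to a barrier? The forecaster reasoned that a shift through so small a cyclic array should suffer from poor overlap among the changing bonds. It thought that the lone pair on N3 and the neighbouring amino group would help the attack on C2, and that the oxygen would turn readily into the ketene oxygen. These aids were expected only to moderate a costly process. The forecaster assumed the products would lie somewhat above the reactant, which should push the barrier up further.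

And the geometry? The forecaster pictured the new nitrogen-carbon bond as moderately advanced and would place it well beyond its product length. It reasoned that N3-C9 should start with partial double-bond character and should be clearly stretched at the saddle point. With all changing bonds moderately along, the forecaster concluded that the transition state would be central.

What has to be known about the saddle point itself? That it is one: the optimised structure has a ring of four reacting atoms and a single imaginary frequency of 617i cm-1. Next, how close has N3 come to C2? The calculation finds N3-C2 measuring 1.73 Å at the transition state, against N3-C2 measuring 1.39 Å at the product end of the path. On that distance, the blind forecast of 1.95 Å for N3-C2 at the transition state came out 0.22 Å too long. How long is the bond from N3 to C9 by then? It starts with N3-C9 measuring 1.39 Å at the reactant end of the path, and the saddle point shows N3-C9 measuring 1.47 Å at the transition state. The forecast of 1.75 Å for N3-C9 came out 0.28 Å too long.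

Distances alone leave open how far each bond has changed, and a convention is needed here: by bond order is meant the Wiberg bond order in the IAO basis, by charge the IAO charge. In these terms N3-C2 has covered 54% of the way to its product bond order at the transition state, and C2-O6 has covered 48% of the way to its product bond order. For the third bond, N3-C9 has covered 19% of the way to its product bond order. The sequence is then plain: along the path N3-C2 changes before N3-C9, and along the path N3-C9 lags behind C2-O6. The motion at the saddle point can be asked the same thing: N3-C9 makes up 3% of the stretching of the three forming and breaking bonds in the imaginary mode. Averaging gives the place of the saddle point on the path: on average the three forming and breaking bonds stand at 40% of their change in bond order at the transition state. As to the look of the transition state, the blind forecast that the transition state would be central holds: the transition state is central.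

How high is the climb, and from where is it counted? In what follows, barriers are counted from the minimum at the reactant end of the path; unless something else is named they are given in electronic energy, in the gas phase, at B3LYP-D3(BJ)/def2-SVP. The two ends of the path are separated by a reaction energy in electronic energy between the minima at the two ends of the path at B3LYP-D3(BJ)/def2-SVP in the gas phase that comes to 7.0 kcal/mol. Computed for the step is a barrier in electronic energy above the minimum at the reactant end of the path at B3LYP-D3(BJ)/def2-SVP in the gas phase that comes to 56.9 kcal/mol. For the height, the blind forecast of 43.0 kcal/mol for the barrier in electronic energy above the minimum at the reactant end of the path at B3LYP-D3(BJ)/def2-SVP in the gas phase came out 13.9 kcal/mol too low.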